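`C[S@:5](=O)c1ccoc1.Clc1ccc([C:1](=[O:3])[O:7][OH:8])cc1`

Notes on this step, straight from the drawings. S5 carries a methyl group, a furan ring bound through a ring carbon, and one oxygen already. On the other molecule, C1 bears the carbonyl oxygen O3, the peroxide oxygen O7 and a para-chlorophenyl ring; O7 is joined to O8, and O8 carries H8.

Written out, the step is `C[S@:5](=O)c1ccoc1.Clc1ccc([C:1](=[O:3])[O:7][OH:8])cc1>>C[S@:5](=O)(c1ccoc1)=[O:8].Clc1ccc([C:1]([OH:3])=[O:7])cc1`.

As drawn, from left to right, this step is an oxidation of a sulfoxide to a sulfone by a peracid.

Comparing the two sides, S5-O8 forms and H8-O3 forms, while O8-O7 breaks and O8-H8 breaks. C1-O3 drops to a single bond and O7-C1 rises to a double bond.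

How high should the climb be? The forecaster reasoned that the oxygen already on S5 would leave a weaker nucleophile than a sulfide. It reasoned that the para-chlorophenyl ring would make O8 more electrophilic and lower the barrier slightly. The forecaster assumed that gas-phase electronic energies for a polar transition state would come out somewhat higher than condensed-phase ones. The forecaster expected the step to release energy, with a weak oxygen-oxygen bond lost and a strong sulfur-oxygen bond gained. It mistakenly thought the second sulfur-oxygen bond of a sulfone would be less stabilizing than the first, when forming the second generally releases more energy.

From here on, energies are given in electronic energy at ωB97M-V/def2-TZVP//B3LYP-D3(BJ)/def2-SVP in the gas phase, unless something else is named, and a barrier is counted from the separated molecules.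

Bare electronic energy comes first. The calculation finds a barrier in electronic energy above the separated molecules at ωB97M-V/def2-TZVP//B3LYP-D3(BJ)/def2-SVP in the gas phase that comes to 15.8 kcal/mol. On the height of the saddle point, the blind forecast of 16.0 kcal/mol for the barrier in electronic energy above the separated molecules at ωB97M-V/def2-TZVP//B3LYP-D3(BJ)/def2-SVP in the gas phase came out 0.2 kcal/mol too high, which counts as a hit.

Zero-point energy is the vibrational energy that a molecule keeps even in its lowest vibrational state. That term gives a barrier in electronic energy with zero-point energy above the separated molecules at ωB97M-V/def2-TZVP//B3LYP-D3(BJ)/def2-SVP in the gas phase that comes to 15.8 kcal/mol. The next kind of energy shows a barrier in enthalpy above the separated molecules at ωB97M-V/def2-TZVP//B3LYP-D3(BJ)/def2-SVP in the gas phase that comes to 15.9 kcal/mol.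

Then free energy, where the harmonic treatment yields a barrier in free energy (harmonic, 1 atm) above the separated molecules at ωB97M-V/def2-TZVP//B3LYP-D3(BJ)/def2-SVP in the gas phase that comes to 27.2 kcal/mol. Swapping in the treatment of low modes gives a barrier in free energy (low modes after Grimme, 1 atm) above the separated molecules at ωB97M-V/def2-TZVP//B3LYP-D3(BJ)/def2-SVP in the gas phase that comes to 29.2 kcal/mol.

The standard state is the last thing to vary. With the harmonic treatment there is a barrier in free energy (harmonic, 1 M) above the separated molecules at ωB97M-V/def2-TZVP//B3LYP-D3(BJ)/def2-SVP in the gas phase that comes to 25.3 kcal/mol. With the low-mode treatment there is a barrier in free energy (low modes after Grimme, 1 M) above the separated molecules at ωB97M-V/def2-TZVP//B3LYP-D3(BJ)/def2-SVP in the gas phase that comes to 27.3 kcal/mol.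

Where the count starts is the next question. The calculation then shows a barrier in electronic energy above the complex of the two partners at ωB97M-V/def2-TZVP//B3LYP-D3(BJ)/def2-SVP in the gas phase that comes to 23.4 kcal/mol. The corresponding free-energy figure is a barrier in free energy (low modes after Grimme, 1 M) above the complex of the two partners at ωB97M-V/def2-TZVP//B3LYP-D3(BJ)/def2-SVP in the gas phase that comes to 22.8 kcal/mol.

One more figure measures the distance between the two zeros. Counted from the complex of the two partners the barrier in electronic energy at B3LYP-D3(BJ)/def2-SVP in the gas phase is 12.2 kcal/mol higher than counted from the separated molecules. Keep basis-set superposition in mind: with a double-zeta basis, partners that sit close use each other's basis functions, so the complex and the saddle point both come out a few kcal/mol too low relative to the separated molecules.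

Now to where the step leads. The path closes with a -77.9 kcal/mol reaction energy in electronic energy between the minima at the two ends of the path at ωB97M-V/def2-TZVP//B3LYP-D3(BJ)/def2-SVP in the gas phase. Its companion figure is a -62.4 kcal/mol reaction energy in electronic energy between the minima at the two ends of the path at B3LYP-D3(BJ)/def2-SVP in the gas phase. Next comes a -72.3 kcal/mol reaction energy in electronic energy between the separate, relaxed molecules of the two sides at ωB97M-V/def2-TZVP//B3LYP-D3(BJ)/def2-SVP in the gas phase. The blind forecast of -52.0 kcal/mol for the reaction energy in electronic energy between the separate, relaxed molecules of the two sides at ωB97M-V/def2-TZVP//B3LYP-D3(BJ)/def2-SVP in the gas phase came out 20.3 kcal/mol too high.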